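Notes on one step, forecast first. The forecaster could see the structures, the bonds that change, the level and the medium, and it could see no number from the calculation: no energy, no length, no bond order. The drawing is what there is to start from: `C/[N:9]=[NH+:2]/[CH-:1]C.C[CH2:4]C>>C[NH:9][NH:2][CH:1](C)[CH:4](C)C`. Partner A is `C[CH-:1]/[NH+:2]=[N:9]/C`, which bears C1, N2 and N9, and partner B is `C[CH2:4]C`, which bears H4 and C4. Reading the labels, C1-C4 forms, N9-H4 forms, C4-H4 breaks, and N2-N9 drops to a single bond. C1 carries a formal minus charge and N2 a formal plus charge in partner A, and neither charge is left in the drawn product. At the transition state the reacting atoms form a ring of five atoms.

The forecaster judged partner B to be the weak point. It reasoned that the carbon-hydrogen bond at C4 was strong and unpolarized. The forecaster assumed that nothing next to C4 would stabilize the character developing there. The forecaster thought partner A reactive on account of its charge separation, with a nucleophilic C1 and a basic N9. It still expected the alkane to offer no low-lying orbital to ease the transfer, and it expected that cost to show in the barrier above the complex.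

For the position of the saddle, the forecaster reasoned that the trade of bonds and the loss of charge separation would make the step exothermic. The forecaster expected that to shift the saddle toward the start. The barrier itself should shift it the other way, and the forecaster concluded that the two would cancel and leave a central saddle. The forecaster pictured H4 between C4 and N9, with C4-H4 stretched and N9-H4 partly formed. The carbon-carbon bond should still be long at that point.

Now the calculation. What follows is electronic energy at ωB97M-V/def2-TZVP on geometries from B3LYP-D3(BJ)/def2-SVP in the gas phase wherever nothing else is named, with each barrier counted from the complex of the two partners. Height of the climb: the barrier in electronic energy above the complex of the two partners in the gas phase, always with the saddle point and the minima on both sides as optimised at B3LYP-D3(BJ)/def2-SVP, comes to 36.7 kcal/mol at B3LYP-D3(BJ)/def2-SVP, 39.0 kcal/mol at M06-2X/def2-TZVP and 38.5 kcal/mol at ωB97M-V/def2-TZVP. The blind forecast of 42.0 kcal/mol for the barrier in electronic energy above the complex of the two partners at ωB97M-V/def2-TZVP//B3LYP-D3(BJ)/def2-SVP in the gas phase lies 3.5 kcal/mol over the calculated value. Along the path the bonds change in one stage. For the step as a whole there is a reaction energy of -33.6 kcal/mol in electronic energy between the minima at the two ends of the path at ωB97M-V/def2-TZVP//B3LYP-D3(BJ)/def2-SVP in the gas phase.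

What does the climb cost each partner? The electronic distortion energy of partner A at B3LYP-D3(BJ)/def2-SVP in the gas phase, 23.6 kcal/mol, is smaller than that of partner B, 40.7 kcal/mol. Against that stands an electronic interaction energy of -29.4 kcal/mol between the two distorted partners at the transition state at B3LYP-D3(BJ)/def2-SVP in the gas phase.

Orbitals and charge come next, and one convention goes with them: charges are IAO charges and bond orders are Wiberg bond orders in the IAO basis, at B3LYP-D3(BJ)/def2-SVP. The two frontier pairings compare like this: the gap from the HOMO of partner A to the LUMO of partner B at B3LYP-D3(BJ)/def2-SVP, 6.3 eV, is smaller than the gap from the HOMO of partner B to the LUMO of partner A at B3LYP-D3(BJ)/def2-SVP, 8.7 eV. On charge, partner A has given up 0.08 e of charge at the transition state, and partner B has taken up 0.08 e of charge at the transition state.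

Now H4 itself. On the nitrogen side the optimised structures have N9-H4 measuring 1.02 Å at the product end of the path and N9-H4 measuring 1.21 Å at the transition state. The forecast of 1.30 Å for N9-H4 is 0.09 Å longer than the calculated value and counts as a hit. The carbon side starts from C4-H4 measuring 1.10 Å at the reactant end of the path and passes through C4-H4 measuring 1.50 Å at the transition state. The forecast of 1.38 Å for C4-H4 is 0.12 Å shorter than the calculated value. The carbon-carbon bond in the making comes with C1-C4 measuring 2.50 Å and C1-C4 measuring 1.56 Å at the product end of the path.

Lengths alone leave the bonds hard to compare, so on to bond orders. The bond order of C1-C4 at the transition state, 0.33, is smaller than that of N9-H4, 0.56. Beside these stands C4-H4 with a bond order of 0.36 at the transition state. Inside partner A there are C1-N2 with a bond order of 1.35 and N2-N9 with a bond order of 1.11.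

How far has each of the three come? C1-C4 has covered 34% of the way to its product bond order, N9-H4 has covered 61% of the way to its product bond order, and C4-H4 has covered 62% of the way to its product bond order. The three forming and breaking bonds have made 52% of their change in bond order on average. As for the overall position along the path, the blind forecast that the transition state would be central holds: the transition state is central.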